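In `C=[C:1](O)[CH:3](O)[C:2](=O)[NH2:5]` the carbon C3 carries a hydroxyl group and one hydrogen, and it stands between two carbons. On one side is C1, which bears a hydroxyl group of its own and a double bond to a terminal methylene group. On the other side is C2, the carbonyl carbon of a primary amide, whose amino nitrogen is N5.

The products are `O=[C:2]=[CH:3]O` and `C=[C:1](O)[NH2:5]`. In them N5 sits on C1, so C1-N5 forms. C3 has let go of C1, so C3-C1 breaks. The amide carbon has given up its nitrogen, so C2-N5 breaks. C3 and C2 stay joined, and the bond drawn single between them in the reactant is drawn double in the product that keeps both. The four reacting atoms C1, C3, C2 and N5 form a ring of four atoms at the transition state.

Three things are open. In which sequence do the three bonds change? Where on the path does the transition state lie? How high is the barrier?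

Two conventions are needed for what comes next. On the bonds, by bond order is meant the Wiberg bond order in the IAO basis, by charge the IAO charge. On the energies, barriers are counted from the minimum at the reactant end of the path; unless something else is named they are given in electronic energy, in the gas phase, at B3LYP-D3(BJ)/def2-SVP.

The place to begin looking is the carbon-carbon bond between C3 and C1, next to the distance from N5 to its new partner and the amide bond that still holds the nitrogen. The calculation finds that 25% into the stretch of the path in which the bonds change, the electronic energy at B3LYP-D3(BJ)/def2-SVP in the gas phase stands at 81.0 kcal/mol above the minimum at the reactant end of the path; C1-N5 is 2.31 Å long (bond order 0.07), C3-C1 is 2.31 Å long (0.48), C2-N5 is 1.42 Å long (1.03).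

Where is the top of the path? According to the calculation, the transition state lies at 36% of the stretch of the path in which the bonds change. Its height comes out as a barrier of 90.0 kcal/mol in electronic energy above the minimum at the reactant end of the path at B3LYP-D3(BJ)/def2-SVP in the gas phase. A single-point energy on the same geometries yields a barrier of 97.1 kcal/mol in electronic energy above the minimum at the reactant end of the path at ωB97M-V/def2-TZVP//B3LYP-D3(BJ)/def2-SVP in the gas phase.

How do the bonds stand against one another at that top? By the computed bond orders, at the transition state, C1-N5 is less advanced than C3-C1. For the amide bond, C3-C1 is further along than C2-N5 at the transition state.

Do the bonds change as one event or in sequence over the whole path? The calculation shows that along the path C3-C1 changes before C1-N5. It also shows that along the path C2-N5 lags behind C3-C1. On the form of the path as a whole, the path runs in two stages through a single transition state, with no minimum between them.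

What remains to look at is the product end: whether N5 has settled on C1, how wide the gap between C3 and C1 has become, and what is left between C2 and the departing nitrogen. There the calculation finds that 99% into the stretch of the path in which the bonds change, the electronic energy at B3LYP-D3(BJ)/def2-SVP in the gas phase stands at 45.5 kcal/mol above the minimum at the reactant end of the path; C1-N5 is 1.43 Å long (bond order 1.02), C3-C1 is 3.20 Å long (0.00), C2-N5 is 2.05 Å long (0.30).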